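`CC(C)(C)[C@H:5]1[C:7](=O)[CH:1]=[C:6]1C(F)(F)F>>CC(C)(C)/[CH:5]=[C:6](/C(F)(F)F)[CH:1]=[C:7]=O`

`O=[C:7]1[CH:1]=[C:6](C(F)(F)F)[C@@H:5]1Cl>>O=[C:7]=[CH:1]/[C:6](C(F)(F)F)=[CH:5]\Cl`

Taken from left to right as drawn, the one reaction is an electrocyclic ring opening of a cyclobutenone to a vinylketene and so is the other.

The tert-butyl member and the chloro member differ in one group, the one on C5: a tert-butyl group in the tert-butyl member, a chlorine atom in the chloro member. On the left-hand side of each reaction stands a four-membered ring of the carbons C5, C7, C1 and C6. C7 is the carbonyl carbon of this ring, C1 bears a hydrogen atom and is joined to C6 by a double bond, C6 carries a trifluoromethyl group, and C5 carries a hydrogen atom beside the varied group. On the right-hand side of each reaction stands an open chain in the order C5, C6, C1, C7, ending in the oxygen on C7. The ring is gone: C7-C5 breaks. The right-hand side has two double bonds that the left-hand side lacks: C6-C5 rises to a double bond, and C7-C1 rises to a double bond. C1-C6 drops to a single bond. The varied group stands directly on C5, an atom whose bonds change, on both sides: on the left-hand side C5 is a ring atom bonded to C6 and C7, and on the right-hand side it is the chain end, double-bonded to C6.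

Gas phase and electronic energy are common to the four reaction energies; structures are not part of the comparison: reactants and products are those optimised at B3LYP-D3(BJ)/def2-SVP for both levels; either member's reaction energy is a difference between the reactant and the product, each at its lowest located minimum: right-hand side less left-hand side; two reaction energies within 1.0 kcal/mol of each other are too close to call; otherwise the more negative one is named as the lower.

At B3LYP-D3(BJ)/def2-SVP, -1.9 kcal/mol is computed as the reaction energy of the tert-butyl member, -10.4 kcal/mol as that of the chloro member: a difference of 8.5 kcal/mol, and the chloro member lies lower.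

At B3LYP-D3(BJ)/def2-TZVP the tert-butyl member shows a reaction energy of -5.5 kcal/mol, the chloro member one of -11.2 kcal/mol, so that the chloro member lies 5.7 kcal/mol lower.

Subtracting the tert-butyl member's reaction energy from the chloro member's gives the energy of a formal exchange: the chloro member's reaction forwards, the tert-butyl member's backwards.

Between B3LYP-D3(BJ)/def2-SVP and B3LYP-D3(BJ)/def2-TZVP the shifts in reaction energy are -3.6 kcal/mol for the tert-butyl member, -0.8 kcal/mol for the chloro member; the difference reads -8.5 kcal/mol at B3LYP-D3(BJ)/def2-SVP and -5.7 kcal/mol at B3LYP-D3(BJ)/def2-TZVP and so changes by 2.8 kcal/mol.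

The count for this class covers 350 pairs built from 307 reactions: the median sizes are 1.9 kcal/mol for the shift of a reaction energy and 0.7 kcal/mol for the change of a difference; in eight pairs out of ten the change stays at 1.4 kcal/mol or less; 259 pairs can be ranked at B3LYP-D3(BJ)/def2-SVP, and at B3LYP-D3(BJ)/def2-TZVP the ranking is unchanged in 220, reversed in none and lost, as too close, in 39; this pair was itself counted.

On a further pair from this class, estimate the difference at B3LYP-D3(BJ)/def2-TZVP by the one at B3LYP-D3(BJ)/def2-SVP; eight times out of ten the two lie within 1.4 kcal/mol; of the 259 ranked pairs the ranking survives in 220; single reaction energies are shifted at least twice as much, 1.9 kcal/mol against 0.7 kcal/mol in the median; whether either level is right in itself, these counts do not say.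

In this pair the difference changes by 2.8 kcal/mol, outside the rule's 1.4 kcal/mol; the chloro member stays the lower member, at B3LYP-D3(BJ)/def2-SVP and at B3LYP-D3(BJ)/def2-TZVP.

How often such an estimate holds was counted on some computed cases of the class; for further cases it may hold less often.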